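Question: which bonds does the step `C=C[C:7]#[N+:6][O-:9].CC(C)N(C)[C:5]#[N:2]>>C=C[c:7]1[n:6][o:9][c:5](N(C)C(C)C)[n:2]1` make and lose at its reacting atoms, and where does this step stand in its class?

On the left, `C=C[C:7]#[N+:6][O-:9]` carries a vinyl group on C7, and C7 is triple-bonded to N6, which has a formal plus charge and bears O9 with a formal minus charge. Its partner `CC(C)N(C)[C:5]#[N:2]` is a cyano compound: C5 is triple-bonded to N2 and also bears an amino nitrogen with one methyl and one isopropyl group. On the right stands the single product `C=Cc1noc(N(C)C(C)C)n1`.

As drawn, from left to right, this step is a 1,3-dipolar cycloaddition of a nitrile oxide to a nitrile.

On the product side, C7-N2 forms, joining the vinyl-bearing carbon to the end nitrogen of the cyano group. O9-C5 forms as well, joining the oxygen to the carbon that bears the amino nitrogen. These two new bonds close a five-membered ring that runs C7, N6, O9, C5, N2 and holds two carbons, two nitrogens and one oxygen. O9 and N2 were end atoms on the left, and each has two ring neighbours on the right. No drawn link between two atoms breaks outright, but the triple bonds between C7 and N6 and between C5 and N2 are gone, and these atom pairs stand as ring neighbours. The product is drawn with no formal charge on N6 or O9.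

Electronic energies in the gas phase are used throughout; the two levels differ in how the energy is computed, not in the structures: the geometries are those of B3LYP-D3(BJ)/def2-SVP; each reaction energy is taken between the separate, relaxed molecules of the two sides.

For this step the calculation gives a reaction energy of -63.8 kcal/mol at M06-2X/def2-TZVP and of -68.3 kcal/mol at ωB97M-V/def2-TZVP: the reaction energy shifts by -4.5 kcal/mol.

Within the class, over 66 counted steps, shifts run from -4.5 kcal/mol to -2.7 kcal/mol in eight cases of ten, with a median of -3.9 kcal/mol; among those counted, this step lies at the lower end of that span.

Given a further step of the class, take 3.9 kcal/mol off its reaction energy at M06-2X/def2-TZVP to estimate the one at ωB97M-V/def2-TZVP, usually to within 1.2 kcal/mol, as far as that span reaches from the median; what the margin covers is the shift's spread among the counted steps, not the error of either level.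

This step by the rule: -63.8 kcal/mol less 3.9 kcal/mol comes to -67.7 kcal/mol; the value computed at ωB97M-V/def2-TZVP is -68.3 kcal/mol, 0.6 kcal/mol away, inside the margin.

How often such an estimate holds was counted on some computed cases of the class; for further cases it may hold less often.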